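A: Start from the drawing: `CCOC(=O)[C:5]1=[C:9](C(=O)OC)[CH2:1][S:7](=O)(=O)[CH2:4]1>>CCOC(=O)[C:5]([C:9](C(=O)OC)=[CH2:1])=[CH2:4].O=[S:7]=O`. On the left is a five-membered ring of S7, C1, C9, C5 and C4. S7 carries two oxygens, each drawn with a double bond, and its two ring neighbours are the methylene carbons C1 and C4.

B: And what sits next to those methylene carbons?

A: C1 is joined to C9, which bears the methyl ester group. C4 is joined to C5, which bears the ethyl ester group. C5 and C9 share the ring double bond, so the ester groups sit on the two alkene carbons and neither stands directly on a carbon bonded to sulfur.

B: Does anything in the drawing separate the two sides of the ring?

A: Only the alkyl part of the esters, ethyl on one side and methyl on the other. Each methylene carbon carries two hydrogens and nothing else beyond its ring bonds.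

B: And the right side of the arrow?

A: The sulfur stands apart with its two oxygens, and the carbon chain runs C1, C9, C5, C4 with a double bond at each end. As drawn, from left to right, this step is a cheletropic loss of sulfur dioxide from a 3-sulfolene to a diene.

B: Which bonds change, then?

A: C1-S7 and C4-S7 break. C1-C9 rises to a double bond, C5-C4 rises to a double bond, and C9-C5 drops to a single bond. When we come to how far a bond has changed, by bond order is meant the Wiberg bond order in the IAO basis.

B: What would one expect from the structures alone, with no number in hand?

A: The forecaster pictured a pericyclic process that would run through a single transition state. It reasoned that the electron density of the ring double bond would shift outward as the two carbon-sulfur bonds lengthened. It expected one stage on the path.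

B: And the two carbon-sulfur bonds, would one lead?

A: The forecaster reasoned that the two ester groups differed only in their alkyl part, so the two bonds should break in unison.

B: How high would the barrier be, and where would the saddle point sit?

A: The forecaster reasoned that two strong bonds to sulfur would be stretched at the saddle point while the new pi system would be only partly developed, and it judged the barrier from that. It thought the ester groups would be too remote from the breaking bonds to change the barrier much. It expected a central transition state.

B: Then let us walk the path. On what energy scale?

A: What follows is electronic energy at B3LYP-D3(BJ)/def2-SVP in the gas phase wherever nothing else is named, with each barrier counted from the minimum at the reactant end of the path.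

B: Where along the path does the saddle point lie?

A: The transition state comes at 46% of the stretch of the path in which the bonds change. The thing to look at there is the pair of bonds to sulfur. 46% into the stretch of the path in which the bonds change, the electronic energy at B3LYP-D3(BJ)/def2-SVP in the gas phase stands at 21.2 kcal/mol above the minimum at the reactant end of the path; C1-S7 is 2.30 Å long (bond order 0.35), C4-S7 is 2.37 Å long (0.31).

B: How high is that climb?

A: The climb comes out as a barrier in electronic energy above the minimum at the reactant end of the path at B3LYP-D3(BJ)/def2-SVP in the gas phase that comes to 21.2 kcal/mol. Beside it stands a barrier in electronic energy above the minimum at the reactant end of the path at ωB97M-V/def2-TZVP//B3LYP-D3(BJ)/def2-SVP in the gas phase that comes to 35.1 kcal/mol. On height, the blind forecast of 33.0 kcal/mol for the barrier in electronic energy above the minimum at the reactant end of the path at B3LYP-D3(BJ)/def2-SVP in the gas phase lies 11.8 kcal/mol over the calculated value. As for the place of the saddle point, the blind forecast that the transition state would be central holds: judged by how far the bond changes have come, the transition state is central.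

B: And the shape of the whole path?

A: The forecast that the path would run in one stage holds: the path has a single stage.

B: Do the two carbon-sulfur bonds change together or one after the other?

A: C1-S7 is half changed at 44% of the stretch of the path in which the bonds change, and C4-S7 is half changed at 41% of that stretch. Concerning the sequence, the blind forecast that the two bonds would change together along the path is left without a verdict here.

B: What is left to watch beyond the saddle point?

A: The same two bonds to sulfur, at a point past it. 74% into the stretch of the path in which the bonds change, the electronic energy at B3LYP-D3(BJ)/def2-SVP in the gas phase stands at 14.5 kcal/mol above the minimum at the reactant end of the path; C1-S7 is 2.68 Å long (bond order 0.10), C4-S7 is 2.71 Å long (0.09). The point at 74% of that stretch is not the path's end: its energy stands 18.2 kcal/mol above the minimum at the product end of the path. The calculation gives a -3.7 kcal/mol reaction energy in electronic energy between the minima at the two ends of the path at B3LYP-D3(BJ)/def2-SVP in the gas phase. The def2-SVP basis is too small for the bonds of oxidised sulfur. This step's reaction energy is better taken from ωB97M-V/def2-TZVP, which on the same geometries gives +8.9 kcal/mol. In electronic energy the step is therefore uphill, not downhill.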